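Two bonds have to be broken in `COC(=O)[C@:6]12C[C@](C)(SC)[C@H:1]([CH:7]=[CH:3]1)[O:5][C:9]2=O>>COC(=O)[C:6]1=[CH:3][CH:7]=[CH:1][C@@](C)(SC)C1.O=[C:9]=[O:5]`, C6-C9 and C1-O5, and no pair of atoms that is unlinked on the left becomes linked on the right. The reactant `COC(=O)[C@:6]12[CH:3]=[CH:7][C@H:1]([O:5][C:9]1=O)[C@@](C)(SC)C2` is a bicycle with C6 and C1 as its bridgeheads. Three bridges of two atoms each join them: the alkene unit C3 and C7, the lactone unit C9 and O5, and a saturated pair made of a methylene carbon and a quaternary carbon. The products are the cyclic diene `COC(=O)C1=CC=C[C@@](C)(SC)C1` and carbon dioxide, `O=C=O`. The step drawn here, read from left to right, is a retro-Diels-Alder loss of carbon dioxide from the bicyclic adduct of a 2-pyrone and an alkene.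

The lactone bridge is the part that leaves. C9 carries a carbonyl oxygen and is bonded to C6 on one side and to O5 on the other. When C6-C9 and C1-O5 break, C9 departs with both of its oxygens as carbon dioxide, and O5-C9 rises to a double bond. The other two bridges stay behind, so the carbon ring of the product has six members. Within that ring, C3-C7, the double bond of the reactant, drops to a single bond. C6-C3 rises to a double bond, and C7-C1 rises to a double bond, which leaves C3-C7 as the link between the two double bonds of the diene.

The two bridgeheads carry different groups. C6 bears the methyl ester group and no hydrogen, and its remaining neighbour is the methylene carbon. C1 bears one hydrogen and is bonded to the quaternary carbon, which holds a methyl group and a methylthio group. C3 and C7 each carry one hydrogen. The ester group stays on C6 in the product, so it ends up directly on the C6-C3 double bond. The methyl and methylthio groups keep their places on the quaternary carbon, and the methylene carbon still links that carbon to C6. The transition state has the s-trans shape: the non-reacting carbonyl group on C6 has its oxygen on the side of its bond to C6 away from the forming double bond C6-C3. How far along the path do the carbon-carbon bond and the carbon-oxygen bond stand at the saddle point, and where does that place this step among its like?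

Energies are electronic, at B3LYP-D3(BJ)/def2-SVP in the gas phase, counted from the minimum at the reactant end of the path; how far a bond has come means the share made of its change in Wiberg bond order between the path's two ends. The barrier comes to 24.4 kcal/mol, the reaction energy to -19.3 kcal/mol. At the saddle point C6-C9 measures 1.78 Å (bond order 0.60) and C1-O5 measures 2.16 Å (bond order 0.27). 51%: so far, on the mean, the two breaking bonds have come at the saddle point; over 246 steps of the class, computed alike, the median is 54%, and the middle eight tenths run from 53% to 55%: this step lies under the lower end of that span. Halved at the median of their reaction energies, -9.5 kcal/mol, these steps show a median of 54% at the saddle points of the more downhill half and of 54% in the other half: within a point of each other: in this class the two halves do not part; this step is of the more downhill half. Beside two other classes computed alike, from the most downhill on, each with its median reaction energy and the median of how far the bonds have come at its saddle points: a 1,3-dipolar cycloaddition of an azomethine imine to an alkyne, 58 steps: -58.4 kcal/mol, 24%; this step's class, 246 steps: -9.5 kcal/mol, 54%; a [2+2] cycloreversion of a 4-alkylidene beta-lactone to two ketenes, 54 steps: +24.5 kcal/mol, 57%. Of every 100 steps of this step's class 0 have the bond in C6-C9's place further along at the saddle point, 100 the one in C1-O5's place, and in 0 the two are level or no call can be made; in this step C1-O5 is the further along. A next step of this step's class has one point to allow for around the class's median: eight of ten or more of its steps keep within that. With the geometries unchanged, a better level, ωB97M-V/def2-TZVP, gives this step a barrier of 32.1 kcal/mol and a reaction energy of -13.7 kcal/mol.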